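Which bonds have to be made and broken can be read from the labelled reaction `CN(C)C(=O)[C@H:2]1[CH:3]=[CH:1][CH:7]=[CH:5]1>>CN(C)C(=O)[C:2]1=[CH:3][CH:1]=[CH:7][CH2:5]1`. The step drawn here, read from left to right, is a [1,5]-sigmatropic hydrogen shift. The bond to be made is H2-C5, and the bond to be broken is H2-C2. The reactant `CN(C)C(=O)[CH:2]1[CH:3]=[CH:1][CH:7]=[CH:5]1` is a cyclopentadiene with five ring carbons, in ring order C2, C3, C1, C7 and C5. C2 is its one saturated ring carbon: it bears H2 and the dimethylamide group, attached through the carbonyl carbon, and it is bonded to C3 and C5 in the ring. The other four ring carbons each bear one hydrogen and make up the diene, with double bonds C3-C1 and C7-C5 joined by the single bond C1-C7. C2 and C5 are direct neighbours in the ring, joined by a single bond on both sides of the arrow. H2 is bonded to C2 in the reactant and to C5 in the product. The carbonyl group and the two methyl groups on nitrogen are the same on both sides of the arrow. In the same step, C2-C3 rises to a double bond and C3-C1 drops to a single bond, while C1-C7 rises to a double bond and C7-C5 drops to a single bond. The product `CN(C)C(=O)[C:2]1=[CH:3][CH:1]=[CH:7][CH2:5]1` is again a cyclopentadiene, now with the dimethylamide group on C2, a double-bonded carbon that bears no hydrogen, and with C5 as the saturated methylene carbon that bears H2 and its own hydrogen. Barriers from the reactant at its lowest located minimum, in electronic energy, in the gas phase, on geometries optimised at B3LYP-D3(BJ)/def2-SVP. The barrier of this step: 22.7 kcal/mol at M06-2X/def2-TZVP; 23.9 kcal/mol at ωB97M-V/def2-TZVP; the move, +1.2 kcal/mol. Among the 502 steps of its class computed alike the median move is +0.2 kcal/mol; between -0.4 kcal/mol and +1.0 kcal/mol lie eight of ten: this step lies over the upper end of that span. The class's median move, +0.2 kcal/mol, is small: what counts on a next step of this class computed alike is the allowance: the barrier at M06-2X/def2-TZVP with the median added came within 0.8 kcal/mol of the barrier at ωB97M-V/def2-TZVP in eight of ten or more of these steps. Held against this step: the sum, 22.9 kcal/mol, lies 1.0 kcal/mol from the barrier at ωB97M-V/def2-TZVP, 23.9 kcal/mol: outside the allowance.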